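`CC(=O)[C:6]#[N+:2][O-:1].CC(=O)N(C)[CH:8]=[CH2:5]`

I start with the ring. Five atoms take part: O1, N2, C6, C5 and C8. Three of them come from one partner, `CC(=O)[C:6]#[N+:2][O-:1]`. There O1 carries the negative formal charge, N2 the positive one, and C6 is drawn with a triple bond to N2. C6 also holds an acetyl group. The other two atoms come from `CC(=O)N(C)[CH:8]=[CH2:5]`. C5 is the methylene end of the double bond. C8 is the inner carbon, and it bears the nitrogen of the N-methylacetamide group.

Now the product, `CC(=O)N(C)[C@@H:8]1[O:1][N:2]=[C:6](C(C)=O)[CH2:5]1`. I read off what has to happen. C6-C5 forms. O1-C8 forms. These two new bonds close the ring. C6-N2 drops to a double bond. C5-C8 drops to a single bond. O1 and N2 stay joined, and the formal charges are gone. C8 becomes a stereocentre with oxygen and nitrogen both attached.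

That gives me my questions. Where on the path does the transition state lie? How high is it? Do the two new bonds change together, or one after the other? And how does the ring look near the product end?

I need conventions before I touch any value. On energies: what follows is electronic energy at B3LYP-D3(BJ)/def2-SVP in the gas phase wherever nothing else is named, with each barrier counted from the complex of the two partners. On bonding: the bond orders are of Wiberg's kind, in the IAO basis.

I walk from the reactant end. The thing to watch is the pair of gaps, carbon to carbon on one side of the ring, oxygen to carbon on the other. I stop at the top of the profile and look at both gaps at once. In the calculation, 17% into the stretch of the path in which the bonds change, the electronic energy at B3LYP-D3(BJ)/def2-SVP in the gas phase stands at 9.2 kcal/mol above the complex of the two partners; C6-C5 is 2.22 Å long (bond order 0.25), O1-C8 is 2.89 Å long (0.08). This is the saddle point itself: the transition state comes at 17% of the stretch of the path in which the bonds change.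

How high is that, stated as a barrier? The geometry's own level gives a 9.2 kcal/mol barrier in electronic energy above the complex of the two partners at B3LYP-D3(BJ)/def2-SVP in the gas phase. A second energy on the same geometry gives a 12.3 kcal/mol barrier in electronic energy above the complex of the two partners at ωB97M-V/def2-TZVP//B3LYP-D3(BJ)/def2-SVP in the gas phase.

Next, the sequence. I have two new bonds and one ring. Which one moves, and when? For the carbon-carbon side, C6-C5 is half changed at 29% of the stretch of the path in which the bonds change. For the oxygen-carbon side, O1-C8 is half changed at 72% of that stretch. The computed path settles the question of sequence: along the path C6-C5 changes before O1-C8.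

Is there a stop on the way, some resting place between the two closures? As computed, the path has a single stage.

I go on to the product end. What remains to check is the oxygen side of the ring, and the energy there. I look at O1 and C8 again, with C6 and C5 beside them. Here 98% into the stretch of the path in which the bonds change, the electronic energy at B3LYP-D3(BJ)/def2-SVP in the gas phase stands at 30.5 kcal/mol below the complex of the two partners; C6-C5 is 1.51 Å long (bond order 0.98), O1-C8 is 1.63 Å long (0.75).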